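`O=[C:1]1[CH:3]=[C:7](Cl)[C@H:9]1Br>>O=[C:1]=[CH:3]/[C:7](Cl)=[CH:9]/Br`

`O=[C:1]1[CH:3]=[C:7](Cl)[C@@H:9]1Oc1ccccc1>>O=[C:1]=[CH:3]/[C:7](Cl)=[CH:9]/Oc1ccccc1`

The two reactions shown share their class: either one, taken from left to right as drawn, is an electrocyclic ring opening of a cyclobutenone to a vinylketene.

The bromo member and the phenoxy member share one carbon skeleton of four atoms, C1, C3, C7 and C9, and differ in one group. On the left-hand side of each, these four atoms form a four-membered ring: C1 is a carbonyl carbon, C3 and C7 are joined by a double bond, C7 carries chlorine, and C9 is a saturated ring carbon bonded to both C7 and C1. On the right-hand side of each stands an open chain of the four carbons, with C1 and C9 at its two ends. C1-C9 breaks, and the ring is gone. C1-C3 rises to a double bond, and C1 then carries two double bonds, one to oxygen and one to C3. C7-C9 rises to a double bond. C3-C7 drops to a single bond. The group that is changed sits on C9, an atom whose bonds change, on both sides. In the bromo member it is a bromine atom. In the phenoxy member it is a phenoxy group, a benzene ring linked to C9 through an oxygen atom.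

Both reaction energies are defined alike: the difference between the reactant and the product, each at its lowest located minimum, with the left-hand side subtracted; the reaction energies compared are electronic ones, for the gas phase; lower means more negative or less positive, and a lower member is named only where the two differ by more than 1.0 kcal/mol; the four numbers rest on the structures optimised at B3LYP-D3(BJ)/def2-SVP. The bromo member has a reaction energy of -2.6 kcal/mol at B3LYP-D3(BJ)/def2-SVP, the phenoxy member one of -3.6 kcal/mol; the two differ by 1.0 kcal/mol: too close to call. At B3LYP-D3(BJ)/def2-TZVP, -3.9 kcal/mol is computed as the reaction energy of the bromo member, -5.5 kcal/mol as that of the phenoxy member, so that the phenoxy member lies 1.6 kcal/mol lower. On paper, the phenoxy member's reaction forwards and the bromo member's backwards add up to an exchange, whose energy is the phenoxy member's reaction energy less the bromo member's. On going from B3LYP-D3(BJ)/def2-SVP to B3LYP-D3(BJ)/def2-TZVP the reaction energy of the bromo member shifts by -1.3 kcal/mol, the one of the phenoxy member by -1.9 kcal/mol; the difference reads -1.0 kcal/mol at B3LYP-D3(BJ)/def2-SVP and -1.6 kcal/mol at B3LYP-D3(BJ)/def2-TZVP and so changes by 0.6 kcal/mol. For 350 counted pairs from 307 reactions of the class, 0.7 kcal/mol is the median size of a difference's change, 1.9 kcal/mol that of a reaction energy's shift; in eight pairs out of ten the change is 1.4 kcal/mol or less; 259 pairs can be ranked at B3LYP-D3(BJ)/def2-SVP, and at B3LYP-D3(BJ)/def2-TZVP the ranking is unchanged in 220, reversed in none and lost, as too close, in 39; the pairs counted for the class include this pair. On a further pair from this class, take the difference as it stands at B3LYP-D3(BJ)/def2-SVP and use that value at B3LYP-D3(BJ)/def2-TZVP: eight pairs out of ten stay within 1.4 kcal/mol; in 220 of the 259 ranked pairs the lower member stays the same; a difference changes by 0.7 kcal/mol in the median, a reaction energy on its own shifts by 1.9 kcal/mol: at least twice as much; the 1.4 kcal/mol reflects how the differences scatter, not how accurate either level is. Held against that rule, this pair's difference changes by 0.6 kcal/mol, within the rule's 1.4 kcal/mol; at B3LYP-D3(BJ)/def2-SVP no lower member can be named, while at B3LYP-D3(BJ)/def2-TZVP the phenoxy member lies lower.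

How often such an estimate holds was counted on some computed cases of the class; for further cases it may hold less often.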